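The frontier orbital energies of the two molecules give the entry to the step `O=[C:6]=[C:3](F)F.C[C:8]#[C:2]C1OCCO1>>C[C:8]1=[C:2](C2OCCO2)[C:3](F)(F)[C:6]1=O`. The step drawn here, read from left to right, is a [2+2] cycloaddition of a ketene with an alkyne to a cyclobutenone. Partner A is `O=[C:6]=[C:3](F)F`, which bears C3 and C6, and partner B is `C[C:8]#[C:2]C1OCCO1`, which bears C2 and C8. Partner A has the HOMO of partner A at -6.6 eV at B3LYP-D3(BJ)/def2-SVP and the LUMO of partner A at -2.8 eV at B3LYP-D3(BJ)/def2-SVP. Partner B has the HOMO of partner B at -6.9 eV at B3LYP-D3(BJ)/def2-SVP and the LUMO of partner B at 0.8 eV at B3LYP-D3(BJ)/def2-SVP. Which occupied orbital faces which empty one across the smaller gap? The gap from the HOMO of partner A to the LUMO of partner B at B3LYP-D3(BJ)/def2-SVP, 7.4 eV, is larger than the gap from the HOMO of partner B to the LUMO of partner A at B3LYP-D3(BJ)/def2-SVP, 4.2 eV.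

The drawn structures lead to the next questions. C3 bears two fluorine atoms and C6 bears the oxygen atom of the ketene, while C8 carries a methyl group and C2 carries a five-membered ring with two oxygen atoms. Two bonds form, C3-C2 and C6-C8. C3-C6 drops to a single bond, and C8-C2 drops to a double bond. The product contains a four-membered ring. Do the two new bonds grow at one pace, or does one of them run ahead? Does charge pass between the partners on the way, and in which direction? How high is the climb, and where does the path end?

By bond order is meant the Wiberg bond order in the IAO basis, by charge the IAO charge, at B3LYP-D3(BJ)/def2-SVP. The optimised saddle point has 2.66 Å for C3-C2 and 1.94 Å for C6-C8 at the transition state. The forming bonds come to a C3-C2 bond order of 0.08 and a C6-C8 bond order of 0.34. The multiple bonds of the partners show a C3-C6 bond order of 1.48 and a C8-C2 bond order of 2.35. Measured against the whole change, the two forming bonds have made 21% of their change in bond order on average, and this is an early transition state. How does the path run between its two ends? The path has a single stage, with a synchronicity of 0.37 at the transition state. As for the sequence of the new bonds, along the path C3-C2 lags behind C6-C8. As for the direction of charge, partner B has given up 0.27 e of charge at the transition state.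

The climb comes next. The setting, unless another is named: electronic energy, PBE0-D3(BJ)/def2-SVP//B3LYP-D3(BJ)/def2-SVP, the gas phase, with a barrier measured from the complex of the two partners. For this step the calculation gives a barrier that comes to 4.6 kcal/mol above the complex of the two partners, in electronic energy at PBE0-D3(BJ)/def2-SVP//B3LYP-D3(BJ)/def2-SVP in the gas phase. The path ends at the cyclobutenone, with a -77.2 kcal/mol reaction energy between the minima at the two ends of the path, in electronic energy at PBE0-D3(BJ)/def2-SVP//B3LYP-D3(BJ)/def2-SVP in the gas phase. PBE0-D3(BJ)/def2-SVP puts this step's reaction energy too low: on the same geometries ωB97M-V/def2-TZVP gives -69.9 kcal/mol. ωB97M-V/def2-TZVP also gives this step a barrier of 8.9 kcal/mol, though it may overshoot there.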